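What is there to go on before any calculation? Only the drawn step: `C[N:4](C)C.C/C=C/[CH2:5][Cl:8]>>C/C=C/[CH2:5][N+:4](C)(C)C.[Cl-:8]`. The forecaster reasoned that the lone pair on N4 would attack C5 from the side opposite Cl8. The step drawn here, read from left to right, is a Menshutkin reaction (an amine with an alkyl halide). Partner A is `C[N:4](C)C`, which bears N4, and partner B is `C/C=C/[CH2:5][Cl:8]`, which bears C5 and Cl8.

What would have to be known to estimate the barrier? The forecaster argued that the double bond next to C5 would overlap with the partial bonds at the saddle point. It reasoned that this overlap would spread the developing charge and lower the barrier. The three methyl groups on N4 should raise the barrier somewhat, the forecaster thought, and it judged that cost tolerable at a primary carbon. The forecaster expected charge to separate along the path, and it reasoned that the polar continuum would stabilise the transition state strongly. The forecaster concluded that these influences would combine into a single estimate of the barrier above the separated molecules.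

And the geometry of the saddle point? The forecaster pictured C5-Cl8 stretched beyond its normal length and N4-C5 still long. The forecaster reasoned that N4-C5 would be somewhat longer than with an anionic nucleophile because the nitrogen would have to bring in its lone pair while bearing growing positive charge. The forecaster concluded that the transition state would be central because bond breaking and bond formation would stand level and charge separation would be partial.

Each of these claims needs a number, and the height comes first. Before any energy can mean anything, its terms have to be fixed. Barriers are counted from the separated molecules; the geometries were optimised in that medium too; unless something else is named they are given in electronic energy with zero-point energy, in a conductor-like polarizable continuum model of acetonitrile, at ωB97M-V/def2-TZVP//B3LYP-D3(BJ)/ma-def2-SVP (with p functions on hydrogen). How high is the pass, and how much does the answer depend on the functional? Keeping the structures of the saddle point and of the minima on both sides as B3LYP-D3(BJ)/ma-def2-SVP (with p functions on hydrogen) gave them, the barrier in electronic energy with zero-point energy above the separated molecules in a conductor-like polarizable continuum model of acetonitrile is 4.7 kcal/mol at B3LYP-D3(BJ)/def2-TZVP, 8.3 kcal/mol at PBE0-D3(BJ)/def2-TZVP, 9.3 kcal/mol at ωB97X-D/def2-TZVP and 10.1 kcal/mol at ωB97M-V/def2-TZVP. The blind forecast of 20.0 kcal/mol for the barrier in electronic energy with zero-point energy above the separated molecules at ωB97M-V/def2-TZVP//B3LYP-D3(BJ)/ma-def2-SVP (with p functions on hydrogen) in a conductor-like polarizable continuum model of acetonitrile lies 9.9 kcal/mol over the calculated value. What separates the two ends of the step? The balance comes to a -16.5 kcal/mol reaction energy in electronic energy with zero-point energy between the separate, relaxed molecules of the two sides at ωB97M-V/def2-TZVP//B3LYP-D3(BJ)/ma-def2-SVP (with p functions on hydrogen) in a conductor-like polarizable continuum model of acetonitrile.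

What does reaching the saddle point cost each partner? The electronic distortion energy of partner B at B3LYP-D3(BJ)/ma-def2-SVP (with p functions on hydrogen) in a conductor-like polarizable continuum model of acetonitrile, 9.0 kcal/mol, is larger than that of partner A, 0.2 kcal/mol. Their contact brings an electronic interaction energy of -7.7 kcal/mol between the two distorted partners at the transition state at B3LYP-D3(BJ)/ma-def2-SVP (with p functions on hydrogen) in a conductor-like polarizable continuum model of acetonitrile. Which pair of frontier orbitals stands closer? The gap from the HOMO of partner B to the LUMO of partner A at B3LYP-D3(BJ)/ma-def2-SVP (with p functions on hydrogen), 7.5 eV, is larger than the gap from the HOMO of partner A to the LUMO of partner B at B3LYP-D3(BJ)/ma-def2-SVP (with p functions on hydrogen), 5.2 eV.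

Now the lengths, beginning with the bond that must break. The optimised structures have C5-Cl8 measuring 1.87 Å at the reactant end of the path and C5-Cl8 measuring 2.28 Å at the transition state. The forecast of 2.35 Å for C5-Cl8 is 0.07 Å longer than the calculated value and counts as a hit. What of the bond that must form? Here the calculation has N4-C5 measuring 1.53 Å at the product end of the path and N4-C5 measuring 2.50 Å at the transition state. The forecast of 2.15 Å for N4-C5 is 0.35 Å shorter than the calculated value. How straight is the line through the three reacting atoms? The saddle point has an angle N4-C5-Cl8 of 161° at the transition state.

Lengths alone leave open how far each bond has travelled, and for that two further measures must be defined. The charges are IAO charges and the bond orders are of Wiberg's kind, in the IAO basis, at B3LYP-D3(BJ)/ma-def2-SVP (with p functions on hydrogen). Which atoms carry what? The chlorine has a charge of -0.22 e on Cl8 at the reactant end of the path and a charge of -0.58 e on Cl8 at the transition state. For the attacked carbon the values are a charge of -0.19 e on C5 at the reactant end of the path and a charge of -0.09 e on C5 at the transition state. The nitrogen has a charge of -0.26 e on N4 at the reactant end of the path and a charge of -0.18 e on N4 at the transition state. Between the partners, partner A has given up 0.16 e of charge at the transition state, and partner B has taken up 0.16 e of charge at the transition state.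

One question remains: where on the path does the saddle point stand? The calculation has a bond order of 0.16 for N4-C5 at the transition state and a bond order of 0.50 for C5-Cl8. N4-C5 has covered 18% of the way to its product bond order, and C5-Cl8 has covered 45% of the way to its product bond order. Bond breaking thus runs ahead of bond formation, whereas the forecaster had expected the two to stand level. On average the two forming and breaking bonds stand at 31% of their change in bond order. The blind forecast that the transition state would be central does not hold: the saddle point is early.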